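Student: How high is the barrier for losing ammonia from a single carbon of `C=C(N)N(N)C(C)N`, and what does the transition state look like?

Tutor: Let me begin with what a forecaster thought who saw only the drawn structures. The forecaster pictured a hydrogen that would migrate from carbon to the neighbouring nitrogen while the bond between these two heavy atoms comes apart. It reasoned that the carbon left behind would hold only two bonds and would lean on the lone pair of the adjacent nitrogen. The forecaster judged that this support would make the product reasonable but would leave it costly. It reasoned that two bonds would be given up while only one would be made.

From there the forecaster argued toward the transition state. It pictured three atoms in a tight ring, with the hydrogen expected to sit between carbon and nitrogen. The forecaster held that such an arrangement should be costly, since the hydrogen would have to travel roughly along the breaking bond. It reasoned that the stabilising lone pair would engage only once the geometry had flattened. Because the product was expected to lie well above the reactant, the forecaster concluded that the transition state should be late. It guessed the same length for the carbon-hydrogen and the nitrogen-hydrogen distance, with the hydrogen expected about midway. The barrier, it thought, would follow from the cost of the ring and of the product.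

Now read the structures with their labels: `C=C(N)[N:3](N)[CH:9](C)[NH2:6]>>C=C(N)/[N+:3](N)=[C-:9]/C.[NH3:6]`. C9 carries a methyl group, the hydrogen H9, the amino nitrogen N6 and the nitrogen N3. N3 also bears an amino group and the vinyl carbon. In this step C9-H9 breaks, C9-N6 breaks and N6-H9 forms, so ammonia leaves as `[NH3:6]` and `C=C(N)/[N+:3](N)=[C-:9]/C` remains. The reacting atoms C9, H9 and N6 make up a ring of three atoms.

Where do these atoms stand at the saddle point? The molecule starts with a C9-H9 distance of 1.10 Å at the reactant end of the path and a C9-N6 distance of 1.46 Å. The calculation then finds N6-H9 at 1.43 Å and C9-H9 at 1.20 Å and C9-N6 at 2.21 Å at the transition state. In the departed ammonia the calculation gives an N6-H9 distance of 1.02 Å at the product end of the path.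

How far has each bond changed? A word on the terms: bond orders are Wiberg bond orders in the IAO basis and charges are IAO charges. The calculation gives C9-H9 with a bond order of 0.64 at the transition state and C9-N6 with a bond order of 0.46. For the bond to the remaining nitrogen it gives C9-N3 with a bond order of 1.33. Counted as progress, C9-N6 has covered 55% of the way to its product bond order, while N6-H9 has covered 29% of the way to its product bond order. Over the whole set, the three forming and breaking bonds have made 38% of their change in bond order on average. As for the course of the path, along the path the bonds change in one stage.

The charges tell where the electrons sit. On the leaving nitrogen the calculation gives N6 with a charge of -0.57 e at the reactant end of the path and then N6 with a charge of -0.73 e at the transition state. On the carbon it gives C9 with a charge of 0.12 e at the reactant end of the path and then C9 with a charge of -0.04 e at the transition state.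

Now your question about the height. For the energies, the level is B3LYP-D3(BJ)/def2-SVP in the gas phase and the energies are given in electronic energy, unless something else is named; a barrier is counted from the minimum at the reactant end of the path. The calculation gives a 68.8 kcal/mol barrier in electronic energy above the minimum at the reactant end of the path at B3LYP-D3(BJ)/def2-SVP in the gas phase. For the step as a whole it gives a reaction energy of 39.7 kcal/mol in electronic energy between the minima at the two ends of the path at B3LYP-D3(BJ)/def2-SVP in the gas phase. With the other two functionals, the same saddle point gives a barrier in electronic energy above the minimum at the reactant end of the path in the gas phase of 75.9 kcal/mol at M06-2X/def2-TZVP, 74.3 kcal/mol at ωB97M-V/def2-TZVP and 68.8 kcal/mol at B3LYP-D3(BJ)/def2-SVP.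

That leaves the forecast, item by item. On the new bond to hydrogen, the blind forecast of 1.35 Å for N6-H9 at the transition state came out 0.08 Å too short, which counts as a hit. On the old bond to hydrogen, the forecast of 1.35 Å for C9-H9 came out 0.15 Å too long, which counts as a hit. On the place of the saddle point along the path, the blind forecast that the transition state would be late does not hold: this is an early transition state. On the height, the blind forecast of 62.0 kcal/mol for the barrier in electronic energy above the minimum at the reactant end of the path at B3LYP-D3(BJ)/def2-SVP in the gas phase came out 6.8 kcal/mol too low.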